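On seeing `n1(C)c2ccccc2cc1CN(Cc1ccccc1)C[C:5]#[CH:1].O(c1ccc([N:4]=[N+:2]=[N-:8])cc1)C>>c1c(ccc(c1)OC)-[n:4]1[cH:1][c:5](CN(Cc2cc3ccccc3n2C)Cc2ccccc2)[n:8][n:2]1`, the forecaster reasoned that C1-N4 and C5-N8 would both form in a single transition state. This is a cycloaddition of an azide to a terminal alkyne that gives the 1,4-triazole. The forecaster had the structures, the bonds that change, the method and the questions, and no number.

In the reactants, C1 is the terminal alkyne carbon and bears a hydrogen. C5 bears the methylene group attached to the tertiary amine nitrogen, which also carries a benzyl group and a methylene group on the indole ring. In the anisyl azide, N4 bears the anisyl ring, N2 is the central nitrogen and N8 is the terminal one. The product contains a five-membered triazole ring.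

The forecaster judged the alkyne unactivated because the propargylic amine carbon would offer only weak inductive withdrawal and no conjugation. It reasoned that nothing would strongly polarise the transition state. The forecaster expected the cost to be mainly the distortion needed to bend the azide and the alkyne. It thought the para-methoxy group would make the azide slightly richer in electrons and would do little for such an alkyne. The forecaster argued that contacts of the anisyl ring with the indole and benzyl rings would add some cost to the barrier. It expected only some of these contacts to persist at the saddle point.

For the two new bonds, the forecaster expected mild differences between them. It reasoned that N8 would be the more electrophilic end and could approach C5 closely despite the substituent there. N4 should be more encumbered and stabilised by conjugation with its ring, so C1-N4 should be slightly longer than C5-N8.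

OrbMol v2 (a neural network potential) produced the energies and structures. The potential was built to copy ωB97M-V with def2-TZVPD. Energies and geometries both include a correction from a small network taught on related steps at the potential's target DFT level. Energies are gas-phase electronic energy, counted from the partners' complex. Wiberg bond orders and charges come from GFN2-xTB.

The height of the step comes first. The calculation yields a barrier that comes to 22.1 kcal/mol. The blind forecast of 23.0 kcal/mol for the barrier lies 0.9 kcal/mol over the calculated value. For the step as a whole, the energy balance is a reaction energy that comes to -72.2 kcal/mol between the minima at either end. The start is one located arrangement of the partners, in one conformer, which need not be the lowest.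

The product ring has C1-N4 at 1.35 Å in the path's last minimum and a C5-N8 distance of 1.36 Å at the path's product end.

Turning to the saddle point, the alkyne unit has a bond order of 2.58 for C1-C5 in the transition state. The azide unit in the same structure has a bond order of 1.43 for N4-N2 and a bond order of 2.07 for N2-N8. The two new contacts carry a bond order of 0.24 for C1-N4 and a bond order of 0.27 for C5-N8.

The geometry of that structure gives the remaining answers. The computed saddle point has C1-N4 of length 2.16 Å. The guess of 2.20 Å for C1-N4 is 0.04 Å longer than the calculated value. The same structure also has a C5-N8 separation of 2.12 Å at the saddle. The guess of 2.12 Å for C5-N8 is exactly the calculated value.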